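`CC(O)(C[CH:7](C)O)[C:5](C)=[O:3]`

Which atoms make up the ring in which the bonds change? At the saddle point, C7, H7, O3 and C5 form the ring of four reacting atoms in this reaction: `CC(O)(C[CH:7](C)O)[C:5](C)=[O:3]>>CC1(O)C[C:7](C)(O)[C:5]1(C)[OH:3]`.

The class of this step gathers steps that start from one molecule, drawn from two public data sets and recomputed at one level, in each of which, as here, a carbon-carbon bond forms, a hydrogen-oxygen bond forms, a carbon-hydrogen bond breaks and a carbon-oxygen double bond becomes a single bond. Membership goes by the changing bonds and by which of them share an atom, not by what else the molecule bears; the largest member has 10 non-hydrogen atoms.

What is the reactant? It is a ketone on a chain of six carbon atoms, with a methyl group and a hydroxyl group on the carbon next to the carbonyl group. A methylene group joins that carbon to a carbon bearing a hydroxyl group, at the far end of which stands a methyl group.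

What sits at the reacting atoms? C5 is the carbonyl carbon: it bears O3 and a methyl group, and it is joined to the carbon with the methyl and hydroxyl groups. O3 is bonded to C5 alone. C7 is the carbon at the other end of the chain's functional part: it bears H7, a methyl group, a hydroxyl group and the methylene group.

Which bonds change? C7-H7 breaks and O3-H7 forms. C7-C5 forms, joining the two carbons. C5-O3 drops to a single bond.

What is new in the product? The new bond C7-C5 closes a cyclobutane ring. C5 now bears a hydroxyl group made of O3 and the former H7, and C7 bears C5 where H7 stood.

One level throughout, B3LYP-D3(BJ)/def2-SVP, gas phase, geometries and harmonic frequencies included; in this class one molecule passes through the saddle point; each barrier is taken from the minimum at the reactant end of the path. To the electronic barrier is added the change in zero-point energy, the energy that a molecule's vibrations keep even at absolute zero. This step's barrier is 85.6 kcal/mol in electronic energy and 82.3 kcal/mol with zero-point energy: a correction of -3.3 kcal/mol. -3.5 kcal/mol is the median correction over 96 of the class's steps, and -4.5 kcal/mol to -2.6 kcal/mol holds four in five of them; the step told here lies inside that range. The rule to carry over: electronic barrier less 3.5 kcal/mol gives the barrier with zero-point energy, within 1.0 kcal/mol for at least four in five counted steps. Here: 85.6 kcal/mol less 3.5 kcal/mol leaves 82.1 kcal/mol, against 82.3 kcal/mol computed: 0.2 kcal/mol apart, inside the margin.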